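Let us put `N[O:4][C:8](=O)[O:9][C:6](N)=O` on the board and read it as drawn. O4 carries an amino group on one side and the carbonyl carbon C8 on the other. C8 has its own carbonyl oxygen and is joined through O9 to C6. C6 is a second carbonyl carbon, and it bears an amino group. We have two carbonyl carbons sharing the bridging oxygen O9, with an aminooxy group at one end and an amino group at the other.

The products are `O=[C:8]=[O:9]` and `N[O:4][C:6](N)=O`. Reading across, C8 and O9 leave as carbon dioxide, and O4 ends up on C6. Let us go through the bonds one by one. C6-O4 forms. C6-O9 breaks. C8-O4 breaks. C8-O9 rises to a double bond. The atoms involved are O4, C8, O9 and C6, and at the saddle point the reacting atoms form a ring of four atoms.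

Now we want energies, and that needs a convention: the level is B3LYP-D3(BJ)/def2-SVP in the gas phase and the energies are given in electronic energy, unless something else is named; a barrier is counted from the minimum at the reactant end of the path. The saddle point and the minima on both sides are optimised at that level, and every other level we write down is a single point on those structures.

How high is the climb to that ring, and where does the product side lie? For the climb the optimised path yields a barrier of 36.8 kcal/mol in electronic energy above the minimum at the reactant end of the path at B3LYP-D3(BJ)/def2-SVP in the gas phase. For the balance of the step we write a -16.2 kcal/mol reaction energy in electronic energy between the minima at the two ends of the path at B3LYP-D3(BJ)/def2-SVP in the gas phase.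

What does the dispersion term contribute here? Leaving it out, we get a barrier of 38.0 kcal/mol in electronic energy above the minimum at the reactant end of the path at B3LYP/def2-SVP//B3LYP-D3(BJ)/def2-SVP in the gas phase. Put as a difference, at B3LYP-D3(BJ)/def2-SVP, in electronic energy, the D3(BJ) dispersion term lowers the barrier, counted from the minimum at the reactant end of the path, by 1.1 kcal/mol. The balance is then a -16.8 kcal/mol reaction energy in electronic energy between the minima at the two ends of the path at B3LYP/def2-SVP//B3LYP-D3(BJ)/def2-SVP in the gas phase.

Which number do we write when both the functional and the basis set are exchanged? Next on the board is a barrier of 42.2 kcal/mol in electronic energy above the minimum at the reactant end of the path at M06-2X/def2-TZVP//B3LYP-D3(BJ)/def2-SVP in the gas phase. Against the geometry's own level, in electronic energy in the gas phase, the change from B3LYP-D3(BJ)/def2-SVP to M06-2X/def2-TZVP//B3LYP-D3(BJ)/def2-SVP raises the barrier, counted from the minimum at the reactant end of the path, by 5.4 kcal/mol. Beside it we note a -15.8 kcal/mol reaction energy in electronic energy between the minima at the two ends of the path at M06-2X/def2-TZVP//B3LYP-D3(BJ)/def2-SVP in the gas phase.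

One level remains, with the same triple-zeta basis set. How far does it stand from our starting number? Here the single points give a barrier of 39.4 kcal/mol in electronic energy above the minimum at the reactant end of the path at ωB97M-V/def2-TZVP//B3LYP-D3(BJ)/def2-SVP in the gas phase. For the two ends of the path they give a -16.5 kcal/mol reaction energy in electronic energy between the minima at the two ends of the path at ωB97M-V/def2-TZVP//B3LYP-D3(BJ)/def2-SVP in the gas phase. As for the shift, in electronic energy in the gas phase, the change from B3LYP-D3(BJ)/def2-SVP to ωB97M-V/def2-TZVP//B3LYP-D3(BJ)/def2-SVP raises the barrier, counted from the minimum at the reactant end of the path, by 2.6 kcal/mol.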